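Bonds to make and break in `Cc1cc(OC(C)(C)C)c[c:1]([N:5]=[N+:6]=[N-:2])[n:9]1>>Cc1cc(OC(C)(C)C)c[c:1]2[n:5][n:6][n:2][n:9]12`: N9-N2 is the one bond that forms, and nothing is drawn as breaking. N9 is the ring nitrogen, N2 the terminal nitrogen of the azide chain, and the chain is attached at C1, the ring carbon bonded to N9. N9 and N2 are already connected through C1, N5 and N6, so the new bond closes a ring. Walking round it gives C1, N5, N6, N2, N9 and back to C1: a five-membered ring, fused to the six-membered ring that carries the methyl and the tert-butoxy group. Formal charges as drawn: plus on N6 and minus on N2 in the reactant, none in the product. In the calculation the order of C1-N5 goes up along the path and that of N6-N2 goes down.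

The step drawn here, read from left to right, is an azide-tetrazole ring closure.

The saddle point and the minima on both sides were optimised at B3LYP-D3(BJ)/def2-SVP, and every other level here is a single point on those geometries. Open questions for my notes: how high is the barrier at the geometry's own level, what is the energy difference between the two ends, and how far do these numbers differ from level to level?

Unless something else is named, barriers are counted from the minimum at the reactant end of the path and given in electronic energy, in the gas phase, at B3LYP-D3(BJ)/def2-SVP.

Start at the geometry's own level. The calculation puts the ring closure at a 19.1 kcal/mol barrier above the minimum at the reactant end of the path, in electronic energy at B3LYP-D3(BJ)/def2-SVP in the gas phase. For the two ends I note a -0.6 kcal/mol reaction energy between the minima at the two ends of the path, in electronic energy at B3LYP-D3(BJ)/def2-SVP in the gas phase.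

Now the change of basis set, on the same geometries. Here the climb comes out as a 19.3 kcal/mol barrier above the minimum at the reactant end of the path, in electronic energy at B3LYP-D3(BJ)/def2-TZVP//B3LYP-D3(BJ)/def2-SVP in the gas phase. The two ends are then separated by a -0.1 kcal/mol reaction energy between the minima at the two ends of the path, in electronic energy at B3LYP-D3(BJ)/def2-TZVP//B3LYP-D3(BJ)/def2-SVP in the gas phase. Set against B3LYP-D3(BJ)/def2-SVP, B3LYP-D3(BJ)/def2-TZVP//B3LYP-D3(BJ)/def2-SVP moves the barrier, counted from the minimum at the reactant end of the path, by 0.2 kcal/mol: the two values count as about the same; both barriers are in electronic energy in the gas phase.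

Now the third level, with its different functional, again on those geometries. The ring closure there has a 20.6 kcal/mol barrier above the minimum at the reactant end of the path, in electronic energy at ωB97X-D/def2-TZVP//B3LYP-D3(BJ)/def2-SVP in the gas phase. The two ends come with a -4.6 kcal/mol reaction energy between the minima at the two ends of the path, in electronic energy at ωB97X-D/def2-TZVP//B3LYP-D3(BJ)/def2-SVP in the gas phase. Set against B3LYP-D3(BJ)/def2-SVP, ωB97X-D/def2-TZVP//B3LYP-D3(BJ)/def2-SVP raises the barrier, counted from the minimum at the reactant end of the path, by 1.5 kcal/mol; both barriers are in electronic energy in the gas phase.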